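Start with what is drawn. In `C=C/[CH:8]=[N+:9](/C)[O-:4]`, C8 carries a vinyl group and a double bond to N9, and N9 carries a methyl group and O4, the atom with the formal negative charge. In `FC(F)[C:5]#[CH:3]`, C5 carries the difluoromethyl group, C3 carries a hydrogen, and a triple bond joins the two.

What can you pair here? The chain C8, N9, O4 offers two ends, C8 and O4. The triple bond offers two ends as well, C3 and C5. Each end of one molecule meets an end of the other, and a ring of five atoms closes. There are two ways to do that, and two bonds form on each. The path named substituted carbon at oxygen is `C=C/[CH:8]=[N+:9](/C)[O-:4].FC(F)[C:5]#[CH:3]>>C=C[C@@H:8]1[N:9](C)[O:4][C:5](C(F)F)=[CH:3]1`: C8-C3 forms and O4-C5 forms. The path named substituted carbon at carbon is `C=C/[CH:8]=[N+:9](/C)[O-:4].FC(F)[C:5]#[CH:3]>>C=C[C@H:8]1[N:9](C)[O:4][CH:3]=[C:5]1C(F)F`: C8-C5 forms and O4-C3 forms. On both, C8-N9 drops to a single bond.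

Which pairing should you back from the structures alone? The forecaster mistakenly reasoned that C8 would carry the largest coefficient in the donor orbital of the nitrone, when in a nitrone that coefficient is on the oxygen. The forecaster reasoned that the difluoromethyl group would pull the acceptor orbital of the triple bond down and put its larger coefficient on C3. On the forecaster's reasoning, C8 with C3 should then be the matched pair, with O4 closing onto C5. The forecaster judged that the vinyl group and the difluoromethyl group would be poorly placed on neighbouring ring atoms in the other pairing. The forecaster reasoned that the difluoromethyl group would be a moderate acceptor, and that the two transition states would differ by a clear but limited margin. The forecaster expected that the substituted carbon at oxygen path would have the lower barrier.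

Unless something else is named, an energy here is an electronic energy at ωB97M-V/def2-TZVP on geometries from B3LYP-D3(BJ)/def2-SVP in the gas phase, and a barrier is counted from the separated molecules. The blind forecast that the substituted carbon at oxygen path would have the lower barrier does not hold: the barrier in electronic energy above the separated molecules at ωB97M-V/def2-TZVP//B3LYP-D3(BJ)/def2-SVP in the gas phase on the substituted carbon at oxygen path, 10.6 kcal/mol, is higher than that on the substituted carbon at carbon path, 9.5 kcal/mol. As for the size of the gap, the blind forecast of 2.5 kcal/mol for the gap by which the substituted carbon at oxygen path would lie below the other, both barriers taken in electronic energy above the separated molecules at ωB97M-V/def2-TZVP//B3LYP-D3(BJ)/def2-SVP in the gas phase, came out 3.6 kcal/mol too large.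

What do the two transition states look like, then? On each path the reacting atoms form a ring of five atoms. How far have the new bonds come at that point? By bond order is meant the Wiberg bond order in the IAO basis, by charge the IAO charge, at B3LYP-D3(BJ)/def2-SVP. In the calculation, C8-C3 stands at 34% of its change in bond order at the transition state of the substituted carbon at oxygen path, and O4-C5 stands at 32% of its change in bond order. Now turn to the other pairing: C8-C5 stands at 29% of its change in bond order at the transition state of the substituted carbon at carbon path, and O4-C3 stands at 34% of its change in bond order. Where on the path do these saddle points stand? The transition state is early in both paths.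

Where does that leave the fork? The substituted carbon at carbon path is favoured over the substituted carbon at oxygen path, of the paths computed, and the barrier in electronic energy above the separated molecules at ωB97M-V/def2-TZVP//B3LYP-D3(BJ)/def2-SVP in the gas phase of the substituted carbon at oxygen path lies 1.1 kcal/mol above that of the substituted carbon at carbon path.

What do you find at the ends of the reacting chain? The two paths are about the same in the charge on C8 and the charge on O4, all at the transition state. Your attention belongs on the two carbons of the former triple bond. For the carbon that meets C8, you find -0.24 e on C3 at the transition state of the substituted carbon at oxygen path, beside -0.15 e on C5 at the transition state of the substituted carbon at carbon path. For the carbon that meets O4, you find -0.02 e on C5 at the transition state of the substituted carbon at oxygen path, beside -0.10 e on C3 at the transition state of the substituted carbon at carbon path.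

And the two ring products, each with its double bond between C3 and C5? The reaction energy in electronic energy between the separate, relaxed molecules of the two sides at ωB97M-V/def2-TZVP//B3LYP-D3(BJ)/def2-SVP in the gas phase on the substituted carbon at oxygen path, -48.7 kcal/mol, is higher than that on the substituted carbon at carbon path, -50.9 kcal/mol.

One last question: what do the barriers look like with the functional used for the geometries? The barrier in electronic energy above the separated molecules at B3LYP-D3(BJ)/def2-SVP in the gas phase on the substituted carbon at oxygen path, 7.1 kcal/mol, is higher than that on the substituted carbon at carbon path, 5.7 kcal/mol.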